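`Cn1c(=O)c2c(nc(Cc3ccc[c:1]([Br:3])c3)n2C)n(C)c1=O.[Cu:2]<-1(<-[n]2c(-c3cc(cc[n]13)C(C)(C)C)cc(cc2)C(C)(C)C)[N:4]1CCCC1=O`

The organic partner is an aryl bromide: C1 of its benzene ring is bonded to Br3, and a methylene group meta to C1 ties that ring to a methylated purine dione, at the carbon between the nitrogens of the five-membered ring. It meets a complex of copper, Cu2, and the step reads: `Cn1c(=O)c2c(nc(Cc3ccc[c:1]([Br:3])c3)n2C)n(C)c1=O.[Cu:2]<-1(<-[n]2c(-c3cc(cc[n]13)C(C)(C)C)cc(cc2)C(C)(C)C)[N:4]1CCCC1=O>>[Cu:2]<-1([Br:3])([c:1]2cccc(Cc3n(c4c(=O)n(C)c(n(C)c4n3)=O)C)c2)([N:4]2C(CCC2)=O)<-[n]2ccc(cc2-c2[n]1ccc(C(C)(C)C)c2)C(C)(C)C`. An exam answer names the class first. The change drawn is an oxidative addition of an aryl halide to a neutral copper complex. By the drawing, Cu2-C1 and Cu2-Br3 form, and C1-Br3 breaks. A neural network potential named OrbMol v2 produced both energies and geometries. What sits on the metal? The ligands of Cu2 at the start include di-tert-butylbipyridine and a deprotonated pyrrolidinone. The chelate holds Cu2 through its pyridine nitrogens, each pyridine ring carrying a tert-butyl group, and N4, bonded to Cu2, belongs to a five-membered lactam ring and is bonded to its carbonyl carbon. Are the partners separate species here? The two drawn molecules lie together as a single complex at the start. Does the aryl halide already sit on the metal? The aryl halide is not yet bound to Cu2 at the start, and its approach is part of the climb. Which spin state applies? The complex was taken as a singlet throughout. Does this account cover the whole cycle? This is one step of the cycle, from a complex treated as formed. How far does the carbon-bromine bond stretch along the path? At the start C1-Br3 is 1.90 Å, at the transition state 2.26 Å, at the end 2.98 Å. How do the new contacts to the metal develop? At the saddle point Cu2-C1 is 2.05 Å, at the end 1.91 Å. Cu2-Br3 is 2.33 Å both at the saddle point and at the end. What do the angles around the metal do? At the saddle point the angle C1-Cu2-Br3 is 62°, at the end 89°. The angle N4-Cu2-C1 is 93° in the transition state and 83° at the end. What of the lactam nitrogen? Cu2-N4 goes from 1.96 Å at the saddle point to 1.89 Å at the end. The energies come next. OrbMol v2 imitates ωB97M-V/def2-TZVPD; a small network trained at this level on like steps corrected the electronic energies. Zero-point energy is left out of the electronic energies. Barriers are counted from the starting form, as gas-phase electronic energy. The step demands a 28.0 kcal/mol barrier. The barrier is counted from a single conformer and arrangement of the partners, and a lower one may exist. Counted from the start, the final form is 22.3 kcal/mol higher. The product then faces a return barrier of 5.7 kcal/mol.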